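A: Start from the reactant as drawn, `[H]/N=[C:8]1\[C:4](=C)N[CH:2]=[C:6]1C`. It is a five-membered ring that holds one nitrogen. C8 carries an exocyclic imine nitrogen, C4 carries an exocyclic methylene group, C6 carries a methyl group, and C2 bears one hydrogen. The ring nitrogen joins C4 and C2.

B: And the product?

A: `C=[C:4]1N[CH:2]1[C:6](C)=[C:8]=N`. There C4, C2 and the nitrogen make a three-membered ring, with the methylene group still on C4. C2 now bears a side chain that begins at C6.

B: Then which bonds have to change?

A: C4-C2 forms, which closes the small ring. C8-C4 breaks, which opens the old one. C8-C6 rises to a double bond, and C6-C2 drops to a single bond. C8 ends with double bonds to carbon and to nitrogen.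

B: What do the reacting atoms look like at the saddle point?

A: C2, C4, C8 and C6 form a ring of four atoms there. The saddle point and the minima on both sides were optimised at B3LYP-D3(BJ)/def2-SVP; every other level is a single point on those structures.

B: Two questions, then. How high is the barrier at the geometry's own level? What do the other levels give for it?

A: The convention comes ahead of the energies: barriers are counted from the minimum at the reactant end of the path; unless something else is named they are given in electronic energy, in the gas phase, at B3LYP-D3(BJ)/def2-SVP.

B: Go on with the barriers.

A: In the calculation, keeping the structures of the saddle point and of the minima on both sides as B3LYP-D3(BJ)/def2-SVP gave them, the barrier in electronic energy above the minimum at the reactant end of the path in the gas phase is 99.0 kcal/mol at B3LYP-D3(BJ)/def2-SVP, 98.2 kcal/mol at B3LYP/def2-SVP and 97.2 kcal/mol at ωB97M-V/def2-TZVP.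

B: And the reaction energies, in the same order of levels?

A: At the geometry's own level the step has a reaction energy of 56.7 kcal/mol in electronic energy between the minima at the two ends of the path at B3LYP-D3(BJ)/def2-SVP in the gas phase. Next comes a reaction energy of 55.2 kcal/mol in electronic energy between the minima at the two ends of the path at B3LYP/def2-SVP//B3LYP-D3(BJ)/def2-SVP in the gas phase. The third level yields a reaction energy of 51.4 kcal/mol in electronic energy between the minima at the two ends of the path at ωB97M-V/def2-TZVP//B3LYP-D3(BJ)/def2-SVP in the gas phase.

B: Now the shifts of the barrier against the geometry's own level. What does each come to?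

A: For the second level, going from B3LYP-D3(BJ)/def2-SVP to B3LYP/def2-SVP//B3LYP-D3(BJ)/def2-SVP, in electronic energy in the gas phase, moves the barrier, counted from the minimum at the reactant end of the path, by 0.8 kcal/mol, which counts as about the same.

B: And for the third?

A: There, going from B3LYP-D3(BJ)/def2-SVP to ωB97M-V/def2-TZVP//B3LYP-D3(BJ)/def2-SVP, in electronic energy in the gas phase, lowers the barrier, counted from the minimum at the reactant end of the path, by 1.8 kcal/mol.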